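The step `[F:9][C:4][F:1].CC(C)C(C)(C)[C:8]#[CH:2]>>CC(C)C(C)(C)[C:8]1=[CH:2][C@@:4]1([F:9])[F:1]` asks for two new bonds, C4-C2 and C4-C8, and it takes C2-C8 from a triple to a double bond. As drawn, from left to right, this step is an addition of a singlet carbene to an alkyne (a cyclopropene forms).

The carbene partner is difluorocarbene, `[F:9][C:4][F:1]`: a single carbon, C4, with two neighbours, the fluorine atoms F9 and F1, and with no hydrogen and no formal charge as drawn. The alkyne partner is `CC(C)C(C)(C)[C:8]#[CH:2]`, a terminal alkyne. C2 is the end carbon of its triple bond and bears one hydrogen. C8 is the inner carbon of that triple bond and bears no hydrogen. Its substituent begins at a quaternary carbon, which carries two methyl groups and an isopropyl group. The alkyne is therefore unsymmetrical as drawn, with a hydrogen at one end of the triple bond and a branched carbon chain at the other. Both new bonds end at C4, so the one carbene carbon is joined to both alkyne carbons in the same step.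

The product, `CC(C)C(C)(C)[C:8]1=[CH:2][C:4]1([F:9])[F:1]`, holds a new three-membered carbon ring made up of C2, C4 and C8. C4 now bears F9, F1 and the two ring bonds; C2 keeps its hydrogen, C8 keeps its branched substituent, and the double bond C2-C8 lies within the ring. The quaternary carbon, its two methyl groups and the isopropyl group are drawn unchanged.

Both barriers are electronic energies in the gas phase, counted from the separated molecules, on geometries from B3LYP-D3(BJ)/def2-SVP. At B3LYP-D3(BJ)/def2-SVP this step's barrier is 5.5 kcal/mol, at ωB97M-V/def2-TZVP 12.3 kcal/mol: a move by +6.8 kcal/mol. Among the 46 steps of its class computed alike the median move is +6.7 kcal/mol; between +5.7 kcal/mol and +7.3 kcal/mol lie eight of ten: this step lies inside that span. The barrier at B3LYP-D3(BJ)/def2-SVP with the class's median added came within 1.0 kcal/mol of the barrier at ωB97M-V/def2-TZVP in eight of ten or more of these steps: allow for as much on a next step of the class. This step's own sum, 12.2 kcal/mol, misses its barrier at ωB97M-V/def2-TZVP by 0.1 kcal/mol: within the allowance; taken as it is, the barrier at B3LYP-D3(BJ)/def2-SVP misses that at ωB97M-V/def2-TZVP by 6.8 kcal/mol; this step is itself among the 46 steps counted.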